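What has to be made and broken in `CC(C)=C1[CH:1]=[CH:9][CH:7]=[CH:6]1.N#C[C:5]#[C:3]C#N>>CC(C)=C1[C@@H:1]2[CH:9]=[CH:7][C@H:6]1[C:3](C#N)=[C:5]2C#N`, bond by bond? C1-C5 is a new bond, and so is C6-C3. As drawn, no bond breaks outright: C1-C9 and C7-C6 drop to a single bond, C9-C7 rises to a double bond, and C5-C3, drawn triple, becomes double. C5 and C3 each carry a cyano group. In the product, C1 and C6 are linked by three bridges: the carbon with the exocyclic double bond, the pair C9 and C7, and the pair C5 and C3. At the saddle point the reacting atoms form a ring of six atoms. As drawn, from left to right, this step is a Diels-Alder reaction with an alkyne as the dienophile.

What remains open? How high is that saddle point, counted from what, and does the figure stay put when the method or the surroundings change? Before any figure means anything, the convention has to be known. Here the level is ωB97M-V/def2-TZVP//B3LYP-D3(BJ)/def2-SVP in the gas phase, energies are told in electronic energy and a barrier is measured from the separated molecules, save where something else is named. On that convention the step has a barrier of 11.3 kcal/mol above the separated molecules, in electronic energy at ωB97M-V/def2-TZVP//B3LYP-D3(BJ)/def2-SVP in the gas phase.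

But are separated molecules the one possible start? The two partners also form a complex, a minimum at the reactant end of the path, and from that minimum the same saddle point has a barrier of 18.3 kcal/mol above the complex of the two partners, in electronic energy at ωB97M-V/def2-TZVP//B3LYP-D3(BJ)/def2-SVP in the gas phase. How far apart do these two starting points lie for the method that built the geometries? Counted from the complex of the two partners the barrier in electronic energy at B3LYP-D3(BJ)/def2-SVP in the gas phase is 8.9 kcal/mol higher than counted from the separated molecules. One caution: in a basis of this size each partner borrows the other's basis functions once the two are close, which lowers the complex and the transition state by a few kcal/mol against the separated molecules (basis-set superposition).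

Now hold the structures still and change only the method: what does each one say? One set of structures, the saddle point and the minima on both sides as optimised at B3LYP-D3(BJ)/def2-SVP, gives a barrier in electronic energy above the separated molecules in the gas phase of 8.1 kcal/mol at B3LYP-D3(BJ)/def2-SVP, 9.9 kcal/mol at B3LYP-D3(BJ)/def2-TZVP, 13.1 kcal/mol at ωB97X-D/def2-TZVP and 11.3 kcal/mol at ωB97M-V/def2-TZVP. Set against the method of the geometries, what is each shift? From B3LYP-D3(BJ)/def2-SVP to B3LYP-D3(BJ)/def2-TZVP//B3LYP-D3(BJ)/def2-SVP the barrier, counted from the separated molecules, rises by 1.8 kcal/mol; both barriers are in electronic energy in the gas phase. Next, from B3LYP-D3(BJ)/def2-SVP to ωB97X-D/def2-TZVP//B3LYP-D3(BJ)/def2-SVP the barrier, counted from the separated molecules, rises by 5.0 kcal/mol; both barriers are in electronic energy in the gas phase.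

One more question for the barrier: what happens once a continuum surrounds the molecules? Four models can answer, two for each of two solvents. The first pair treats one solvent. At B3LYP-D3(BJ)/def2-SVP, in electronic energy, a conductor-like polarizable continuum model of acetonitrile in place of the gas phase lowers the barrier, counted from the separated molecules, by 2.4 kcal/mol. At B3LYP-D3(BJ)/def2-SVP, in electronic energy, the SMD (solvation model based on density) continuum model of acetonitrile in place of the gas phase lowers the barrier, counted from the separated molecules, by 1.4 kcal/mol. The second pair treats the other. At B3LYP-D3(BJ)/def2-SVP, in electronic energy, a conductor-like polarizable continuum model of toluene in place of the gas phase lowers the barrier, counted from the separated molecules, by 1.3 kcal/mol. At B3LYP-D3(BJ)/def2-SVP, in electronic energy, the SMD (solvation model based on density) continuum model of toluene in place of the gas phase moves the barrier, counted from the separated molecules, by 0.0 kcal/mol: the two values count as about the same.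

And where does the step lead? The same path shows a reaction energy of -21.3 kcal/mol between the minima at the two ends of the path, in electronic energy at B3LYP-D3(BJ)/def2-SVP in the gas phase. The step ends with a reaction energy of -30.1 kcal/mol between the minima at the two ends of the path, in electronic energy at ωB97M-V/def2-TZVP//B3LYP-D3(BJ)/def2-SVP in the gas phase.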